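How high is the barrier of the step that joins `[O-:4][N+:1]#[C:9]C(F)(F)F` and `CC(=O)O[C:8]1=[CH:5]CCC1`, and what does that height depend on?

C9 carries the trifluoromethyl group and is triply bonded to N1, and N1 carries O4. C8 carries the acetate ester group through its oxygen, C5 carries one hydrogen, and the double bond C5-C8 belongs to a five-membered carbon ring. Two bonds form, C9-C5 and O4-C8, while C5-C8 drops to a single bond and C9-N1 ends as a double bond, and the reacting atoms form a ring of five atoms. As drawn, from left to right, this step is a 1,3-dipolar cycloaddition of a nitrile oxide to an alkene.

The forecaster reasoned that the trifluoromethyl group pulls electron density from the dipole. It reasoned that the acetoxy group feeds density into the double bond. Such a pairing should make the climb easy. The forecaster thought that a trisubstituted alkene in a ring would keep the barrier from vanishing. It also expected the ester group to add some resistance near C8. The forecaster argued that two sigma bonds replacing two pi bonds would drive the step downhill. It expected the fused five-membered rings to take back some of that drive.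

One convention comes ahead of any value: unless something else is named, an energy here is an electronic energy at ωB97M-V/def2-TZVP on geometries from B3LYP-D3(BJ)/def2-SVP in the gas phase, and a barrier is counted from the separated molecules. The saddle point of the step stands at a barrier of 8.1 kcal/mol in electronic energy above the separated molecules at ωB97M-V/def2-TZVP//B3LYP-D3(BJ)/def2-SVP in the gas phase. On the height of that point, the blind forecast of 10.0 kcal/mol for the barrier in electronic energy above the separated molecules at ωB97M-V/def2-TZVP//B3LYP-D3(BJ)/def2-SVP in the gas phase lies 1.9 kcal/mol over the calculated value and counts as a hit.

The electronic energy is the first rung of a ladder of kinds. The next rung brings a barrier of 8.6 kcal/mol in electronic energy with zero-point energy above the separated molecules at ωB97M-V/def2-TZVP//B3LYP-D3(BJ)/def2-SVP in the gas phase. The one after it gives a barrier of 8.2 kcal/mol in enthalpy above the separated molecules at ωB97M-V/def2-TZVP//B3LYP-D3(BJ)/def2-SVP in the gas phase. The ladder then reaches a barrier of 22.2 kcal/mol in free energy (harmonic, 1 atm) above the separated molecules at ωB97M-V/def2-TZVP//B3LYP-D3(BJ)/def2-SVP in the gas phase. Treating the low modes apart gives a barrier of 22.6 kcal/mol in free energy (low modes after Grimme, 1 atm) above the separated molecules at ωB97M-V/def2-TZVP//B3LYP-D3(BJ)/def2-SVP in the gas phase. The standard state of a free energy for dissolved species is a fixed reference concentration on the molar scale, in place of the fixed pressure used for a gas. Referred to that state, the harmonic count comes to a barrier of 20.3 kcal/mol in free energy (harmonic, 1 M) above the separated molecules at ωB97M-V/def2-TZVP//B3LYP-D3(BJ)/def2-SVP in the gas phase. The same state with the low modes treated apart gives a barrier of 20.8 kcal/mol in free energy (low modes after Grimme, 1 M) above the separated molecules at ωB97M-V/def2-TZVP//B3LYP-D3(BJ)/def2-SVP in the gas phase.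

All of these values start from the separated molecules. A second start lies at the reactant end of the path. From the complex the calculation finds a barrier of 14.6 kcal/mol in electronic energy above the complex of the two partners at ωB97M-V/def2-TZVP//B3LYP-D3(BJ)/def2-SVP in the gas phase. The same zero carries a barrier of 15.7 kcal/mol in free energy (low modes after Grimme, 1 M) above the complex of the two partners at ωB97M-V/def2-TZVP//B3LYP-D3(BJ)/def2-SVP in the gas phase. Counted from the complex of the two partners the barrier in electronic energy at B3LYP-D3(BJ)/def2-SVP in the gas phase is 9.2 kcal/mol higher than counted from the separated molecules. Keep basis-set superposition in mind: with a double-zeta basis, partners that sit close use each other's basis functions, so the complex and the saddle point both come out a few kcal/mol too low relative to the separated molecules.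

What remains is the energy of the whole step, from the separate molecules to the fused product. The calculation finds a reaction energy in electronic energy between the separate, relaxed molecules of the two sides at ωB97M-V/def2-TZVP//B3LYP-D3(BJ)/def2-SVP in the gas phase that comes to -65.9 kcal/mol. The blind forecast of -44.0 kcal/mol for the reaction energy in electronic energy between the separate, relaxed molecules of the two sides at ωB97M-V/def2-TZVP//B3LYP-D3(BJ)/def2-SVP in the gas phase lies 21.9 kcal/mol over the calculated value.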